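Question: given `C=C/C=C/C(F)(F)F` and `CN(C)C(=O)CC=O`, which rival paths join them, and how do their transition states compare?

In the labelled diene `FC(F)(F)/[CH:6]=[CH:3]/[CH:7]=[CH2:2]` the trifluoromethyl group stands on the terminus C6, the other terminus C2 is a bare methylene end, and C3 and C7 lie between them. In the labelled aldehyde `CN(C)C(=O)C[CH:1]=[O:9]` the carbonyl carbon C1 carries one hydrogen and a methylene group that leads on to the dimethylamide group, and O9 is bound to C1 alone.

C1 and O9 must add across the two diene termini, and a ring of six atoms closes. There are two pairings. In the ortho pairing C6-C1 and C2-O9 form. In the meta pairing C2-C1 and C6-O9 form. On each path C1-O9 drops to a single bond, C6-C3 and C7-C2 drop to single bonds, and C3-C7 rises to a double bond. Each pairing also goes by two names, exo and endo, with the same bonds. The exo ortho path ends at `CN(C)C(=O)C[C@H]1OCC=C[C@@H]1C(F)(F)F`, the endo ortho path at `CN(C)C(=O)C[C@H]1OCC=C[C@H]1C(F)(F)F`. The exo meta path ends at `CN(C)C(=O)C[C@@H]1CC=C[C@@H](C(F)(F)F)O1`, the endo meta path at `CN(C)C(=O)C[C@H]1CC=C[C@@H](C(F)(F)F)O1`.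

The forecaster reasoned that C1 should seek the unsubstituted terminus C2, and that C6 should be a poor partner for C1 with the trifluoromethyl group on it. It argued that this group would draw electron density out of C6. Both meta paths were expected to lie below both ortho paths. Among the meta paths the forecaster expected that exo would lie slightly below endo. Among the ortho paths the forecaster expected that endo would lie below exo. It reasoned, mistakenly, that the exo approach would place the side chain and the trifluoromethyl group cis on neighbouring carbons, when in fact exo places them trans and endo places them cis. The exo ortho path was expected to have the highest barrier of all four.

Now to the energies: what follows is electronic energy at ωB97M-V/def2-TZVP on geometries from B3LYP-D3(BJ)/def2-SVP in the gas phase, with each barrier counted from the separated molecules, wherever nothing else is named. The blind forecast that the barriers would rise in the order the exo meta path, the endo meta path, the endo ortho path and the exo ortho path does not hold: in rising order of the barrier in electronic energy above the separated molecules at ωB97M-V/def2-TZVP//B3LYP-D3(BJ)/def2-SVP in the gas phase: the exo ortho path, 22.9 kcal/mol, and the exo meta path, 23.4 kcal/mol, and the endo meta path, 23.5 kcal/mol, about the same; the endo ortho path, 25.2 kcal/mol.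

The barrier in electronic energy above the separated molecules at ωB97M-V/def2-TZVP//B3LYP-D3(BJ)/def2-SVP in the gas phase of the exo ortho path and that of the exo meta path lie 0.5 kcal/mol apart, which counts as about the same, and the exo ortho path and the exo meta path lie too close to name a winner. The barrier in electronic energy above the separated molecules at ωB97M-V/def2-TZVP//B3LYP-D3(BJ)/def2-SVP in the gas phase of the exo ortho path and that of the endo meta path lie 0.6 kcal/mol apart, which counts as about the same. The barrier in electronic energy above the separated molecules at ωB97M-V/def2-TZVP//B3LYP-D3(BJ)/def2-SVP in the gas phase of the exo ortho path lies 2.3 kcal/mol below that of the endo ortho path. Over the four paths the calculation finds a range of 2.3 kcal/mol between the lowest and the highest value of the barrier in electronic energy above the separated molecules at ωB97M-V/def2-TZVP//B3LYP-D3(BJ)/def2-SVP in the gas phase in the series.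

The calculation also offers a barrier on the exo ortho path of 15.2 kcal/mol in electronic energy above the separated molecules at B3LYP-D3(BJ)/def2-SVP in the gas phase. Then there is a barrier on the endo ortho path of 18.8 kcal/mol in electronic energy above the separated molecules at B3LYP-D3(BJ)/def2-SVP in the gas phase. A third is a barrier on the exo meta path of 15.8 kcal/mol in electronic energy above the separated molecules at B3LYP-D3(BJ)/def2-SVP in the gas phase. A fourth is a barrier on the endo meta path of 15.9 kcal/mol in electronic energy above the separated molecules at B3LYP-D3(BJ)/def2-SVP in the gas phase.

For the transition states themselves, bond orders are Wiberg bond orders in the IAO basis and charges are IAO charges, at B3LYP-D3(BJ)/def2-SVP. The transition state is central in all four paths. Take the ortho pair: on average the two forming bonds stand at 42% of their change in bond order at the transition state of the exo ortho path, and on average the two forming bonds stand at 43% of their change in bond order at the transition state of the endo ortho path. For the meta pair, on average the two forming bonds stand at 43% of their change in bond order at the transition state of the exo meta path, and on average the two forming bonds stand at 42% of their change in bond order at the transition state of the endo meta path. Next, the balance of the two forming bonds: in rising order of the synchronicity at the transition state: the endo meta path, 0.80; the exo meta path, 0.87; the endo ortho path, 0.93, and the exo ortho path, 0.94, about the same. At the transition state of the endo meta path, C6-O9 is less advanced than C2-C1.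

At the diene termini the calculation shows C6 with a charge of -0.23 e at the transition state of the exo ortho path and C2 with a charge of -0.11 e. Alongside these come C6 with a charge of -0.22 e at the transition state of the endo ortho path and C2 with a charge of -0.11 e. The meta pairing has C2 with a charge of -0.30 e at the transition state of the exo meta path and C6 with a charge of -0.05 e. Next to them stand C2 with a charge of -0.28 e at the transition state of the endo meta path and C6 with a charge of -0.06 e.

On the aldehyde atoms there appear C1 with a charge of 0.16 e at the transition state of the exo ortho path and O9 with a charge of -0.44 e. Beside them stand C1 with a charge of 0.18 e at the transition state of the endo ortho path and O9 with a charge of -0.44 e. The meta pairing offers C1 with a charge of 0.16 e at the transition state of the exo meta path and O9 with a charge of -0.45 e. With these go C1 with a charge of 0.17 e at the transition state of the endo meta path and O9 with a charge of -0.47 e.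

The reaction energies remain: in rising order of the reaction energy in electronic energy between the separate, relaxed molecules of the two sides at ωB97M-V/def2-TZVP//B3LYP-D3(BJ)/def2-SVP in the gas phase: the endo ortho path, -30.0 kcal/mol, and the exo meta path, -29.6 kcal/mol, and the endo meta path, -29.5 kcal/mol, about the same; the exo ortho path, -27.7 kcal/mol.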